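Across `CC(=O)Oc1ccccc1-[c:3]1[n:9][n:4][n:6](C)[n:1]1>>CC(=O)Oc1ccccc1[C:3]#[N+:1][N-:6]C.[N:9]#[N:4]`, the bonds that have to break are C3-N9 and N6-N4, and the bonds to be made up into triple bonds are C3-N1 and N4-N9, each between atoms already joined in the ring. As drawn, from left to right, this step is a loss of dinitrogen from a 2,5-disubstituted tetrazole to a nitrile imine.

What is the reactant? Its heart is a five-membered ring of one carbon and four nitrogens, running C3, N9, N4, N6, N1 and back to C3.

What sits on those ring atoms? N6 carries a methyl group. C3 carries a benzene ring, and the benzene carbon next to that attachment carries an acetate ester, joined through its single-bonded oxygen. N9, N4 and N1 carry no substituent.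

Where do the atoms go? Cutting C3-N9 and N6-N4 parts the ring in two places. N9 and N4, still joined to each other, make up one product molecule. C3, N1 and N6 stay in the other, with the benzene ring on one end and the methyl group on the other.

What is new in the products? N4-N9 is the triple bond of `N#N`. The other product, `C[N-:6][N+:1]#[C:3]c1ccccc1OC(C)=O`, is an open chain in which C3-N1 is drawn as a triple bond, N1 bears a formal positive charge and N6 a formal negative charge. C3 now has two neighbours, N1 and the benzene ring, and N6 has two, N1 and the methyl carbon.

What stays untouched? The ester group and the benzene ring are drawn alike on both sides.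

On geometries from B3LYP-D3(BJ)/def2-SVP throughout: electronic energies in the gas phase, with barriers from the reactant at its lowest located minimum. +1.0 kcal/mol: by so much this step's barrier moves from M06-2X/def2-TZVP, 50.1 kcal/mol, to ωB97M-V/def2-TZVP, 51.1 kcal/mol. The 171 steps of its class computed alike show +1.3 kcal/mol in the median for that change, eight of ten between +0.7 kcal/mol and +1.8 kcal/mol: this step lies inside that span. For a next step of this class computed alike: add the class's median to the barrier at M06-2X/def2-TZVP and allow for 0.6 kcal/mol: in eight of ten or more of these steps the sum lay that near the barrier at ωB97M-V/def2-TZVP. For this step the sum is 51.4 kcal/mol and the barrier at ωB97M-V/def2-TZVP 51.1 kcal/mol: 0.3 kcal/mol apart, within the allowance; without the median added the miss is 1.0 kcal/mol; this step is itself among the 171 steps counted.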